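`COc1ccc([C:3]2=[CH:1][C:5](=O)[C@@H:6]2Cl)cc1`

C5-C6, C3-C6, C1-C5 and C1-C3 are the bonds that have to change in `COc1ccc([C:3]2=[CH:1][C:5](=O)[C@@H:6]2Cl)cc1>>COc1ccc(/[C:3]([CH:1]=[C:5]=O)=[CH:6]/Cl)cc1`. C5-C6 breaks, and it is the only bond that goes. C3-C6 rises to a double bond. C1-C5 rises to a double bond. C1-C3 drops to a single bond. The methoxyphenyl group stands on C3 and the chlorine on C6, and both stay on those carbons. C5 keeps its oxygen and ends up as the middle carbon of a carbon, carbon, oxygen chain joined by two double bonds. Nothing comes in from outside and nothing leaves, so the product is an isomer of the reactant. As drawn, from left to right, this step is an electrocyclic ring opening of a cyclobutenone to a vinylketene.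

For someone planning around this step, two things are open. How high is the barrier? And how far do that number and the reaction energy differ from level to level? The saddle point and the minima on both sides were optimised at B3LYP-D3(BJ)/def2-SVP, and each further level here is a single point on those structures. Energies are given in electronic energy at B3LYP-D3(BJ)/def2-SVP in the gas phase, unless something else is named, and a barrier is counted from the reactant at its lowest located minimum.

For this step the calculation gives a barrier in electronic energy above the reactant at its lowest located minimum at B3LYP-D3(BJ)/def2-SVP in the gas phase that comes to 32.6 kcal/mol. Between reactant and product it finds a 1.2 kcal/mol reaction energy in electronic energy between the separate, relaxed molecules of the two sides at B3LYP-D3(BJ)/def2-SVP in the gas phase.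

Now the first of the other levels. The step carries a barrier in electronic energy above the reactant at its lowest located minimum at M06-2X/6-31G(d)//B3LYP-D3(BJ)/def2-SVP in the gas phase that comes to 35.8 kcal/mol. Reactant and product are set apart by a 3.3 kcal/mol reaction energy in electronic energy between the separate, relaxed molecules of the two sides at M06-2X/6-31G(d)//B3LYP-D3(BJ)/def2-SVP in the gas phase. Going from B3LYP-D3(BJ)/def2-SVP to M06-2X/6-31G(d)//B3LYP-D3(BJ)/def2-SVP, in electronic energy in the gas phase, raises the barrier, counted from the reactant at its lowest located minimum, by 3.1 kcal/mol.

And with the basis set changed? The same saddle point structure now has a barrier in electronic energy above the reactant at its lowest located minimum at M06-2X/6-311+G(d,p)//B3LYP-D3(BJ)/def2-SVP in the gas phase that comes to 34.5 kcal/mol. For the two sides the calculation has a 1.8 kcal/mol reaction energy in electronic energy between the separate, relaxed molecules of the two sides at M06-2X/6-311+G(d,p)//B3LYP-D3(BJ)/def2-SVP in the gas phase. Going from B3LYP-D3(BJ)/def2-SVP to M06-2X/6-311+G(d,p)//B3LYP-D3(BJ)/def2-SVP, in electronic energy in the gas phase, raises the barrier, counted from the reactant at its lowest located minimum, by 1.9 kcal/mol.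

A different functional comes next, with that same basis set. Here the step carries a barrier in electronic energy above the reactant at its lowest located minimum at ωB97X-D/6-311+G(d,p)//B3LYP-D3(BJ)/def2-SVP in the gas phase that comes to 36.2 kcal/mol. Reactant and product show a 4.8 kcal/mol reaction energy in electronic energy between the separate, relaxed molecules of the two sides at ωB97X-D/6-311+G(d,p)//B3LYP-D3(BJ)/def2-SVP in the gas phase. Going from B3LYP-D3(BJ)/def2-SVP to ωB97X-D/6-311+G(d,p)//B3LYP-D3(BJ)/def2-SVP, in electronic energy in the gas phase, raises the barrier, counted from the reactant at its lowest located minimum, by 3.6 kcal/mol.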